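Could you walk me through this rearrangement, atom by atom, and tell me what margin to keep on a barrier like its own?

Gladly, and we start from the drawing: `C[S@:8](=O)[O:1][CH2:9][C:2](c1ccccc1F)=[CH2:6]>>C[S@@:8](=O)([CH2:6][C:2](c1ccccc1F)=[CH2:9])=[O:1]`.

As drawn, from left to right, this step is a [2,3] rearrangement of an allyl sulfinate to an allyl sulfone.

Take the reactant atom by atom. S8 carries a methyl group, a doubly bonded oxygen and a single bond to O1. O1 is joined to the methylene carbon C9, and C9 is joined to C2. C2 bears an ortho-fluorophenyl group and has a double bond to the terminal methylene carbon C6.

Now the bonds. C9-O1 breaks, and C6-S8 forms. C6-C2 drops to a single bond, C2-C9 rises to a double bond, and O1-S8 rises to a double bond. At the saddle point, the reacting atoms S8, O1, C9, C2 and C6 form a ring of five atoms.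

In the product, S8 holds the methyl group, two doubly bonded oxygens and C6. C6 is now a methylene carbon between S8 and C2, and C9 is the terminal methylene carbon.

The geometries are those optimised in the gas phase, and a solvent model enters by single-point energies on them; the zero of every barrier is the reactant at its lowest located minimum; barriers are told in electronic energy, at B3LYP-D3(BJ)/def2-SVP.

This step's barrier stands at 32.4 kcal/mol in a conductor-like polarizable continuum model of acetonitrile and at 32.7 kcal/mol in the SMD (solvation model based on density) continuum model of acetonitrile; the shift with the change of model is +0.3 kcal/mol.

With 96 steps of this class counted, the median of the shifts is +0.5 kcal/mol, and +0.3 kcal/mol to +0.9 kcal/mol is the span of eight in ten; this step belongs to those counted and lies at the lower edge of that span.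

As for a further step of this class, add 0.5 kcal/mol to its barrier in the conductor-like model of acetonitrile to estimate the one in the SMD model of acetonitrile; the margin that goes with the estimate is 0.4 kcal/mol, the span's greatest distance from the median; the margin takes up the spread of the shift: how near a continuum model comes to a real solvent is another matter; with 0.4 kcal/mol of margin on 0.5 kcal/mol, eight cases of ten share the sign of the shift, while its size runs from +0.3 kcal/mol to +0.9 kcal/mol.

Taking this step as the case, 32.4 kcal/mol plus 0.5 kcal/mol is 32.9 kcal/mol; in the SMD model of acetonitrile the calculation finds 32.7 kcal/mol, and that leaves 0.2 kcal/mol, inside the margin; the barrier in the conductor-like model of acetonitrile, left as it is, lies 0.3 kcal/mol from the value computed in the SMD model of acetonitrile.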